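The bonds to be made in `O=[C:7]=[CH2:4].CC(F)=[C:1]=[O:8]>>C/C(F)=[C:1]1/[CH2:4][C:7](=O)[O:8]1` are C4-C1 and C7-O8, while C4-C7 and C1-O8 each drop to a single bond. The step drawn here, read from left to right, is a [2+2] cycloaddition of two ketenes to a 4-alkylidene beta-lactone (the diketene type). On the left stand two ketenes. Ketene itself, `[CH2:4]=[C:7]=O`, has a methylene end, C4, double-bonded to C7, which also carries a doubly bonded oxygen. The second ketene, `CC(F)=[C:1]=[O:8]`, has its central carbon C1 double-bonded to the oxygen O8 and to a carbon bearing a methyl group and a fluorine. On the right stands one product, `C/C(F)=[C:1]1/[CH2:4][C:7](=O)[O:8]1`, with a four-membered ring in which the methylene group C4 links C1 to C7, and O8 closes the ring between C7 and C1. Outside the ring, C7 bears a carbonyl oxygen, and C1 bears a double bond to the carbon with the methyl group and the fluorine. Both levels are run on one set of geometries, from B3LYP-D3(BJ)/def2-SVP; electronic energies in the gas phase are used throughout; a reaction energy is the difference between the separate, relaxed molecules of the two sides. This step's reaction energy reads -40.0 kcal/mol at M06-2X/def2-TZVP and -40.8 kcal/mol at ωB97M-V/def2-TZVP; the shift is -0.8 kcal/mol. Among the 134 steps counted for this class, the shift has its median at -1.9 kcal/mol; -2.5 kcal/mol to -1.3 kcal/mol holds eight of ten; this step, one of those counted, lies over that span. For a further step of this class, the class's rule gives its reaction energy at ωB97M-V/def2-TZVP as the one at M06-2X/def2-TZVP less 1.9 kcal/mol, allowing 0.6 kcal/mol, that span's farthest reach from its median; the margin tells how well the one level can stand in for the other in this class, not how accurate either is. Worked on this step, -40.0 kcal/mol less 1.9 kcal/mol makes -41.9 kcal/mol; the calculation at ωB97M-V/def2-TZVP has -40.8 kcal/mol, 1.1 kcal/mol away, outside the margin.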